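`CO[C:3](=[CH2:8])[CH2:1][O:4][C:7]#[N:2]`

Six atoms make up the ring in which the bonds change: C1, O4, C7, N2, C8 and C3. The reaction, here for the methoxy member, is `CO[C:3](=[CH2:8])[CH2:1][O:4][C:7]#[N:2]>>CO[C:3]([CH2:8][N:2]=[C:7]=[O:4])=[CH2:1]`. The atoms C7 and N2 begin as the cyano group on O4, and O4 also holds the methylene carbon C1. C8 is the methylene end of the double bond to C3. N2-C8 forms and O4-C1 breaks. Around the same ring, C7-O4 rises to a double bond, N2-C7 drops to a double bond, C1-C3 rises to a double bond and C3-C8 drops to a single bond.

What is changed between the two reactions? One group only. The methoxy member `[CH2:8]=[C:3]([CH2:1][O:4][C:7]#[N:2])OC` has a methoxy group on C3, and the trimethylsilyl member `C=C(COC#N)[Si](C)(C)C` has a trimethylsilyl group on that same atom. All other atoms are shared.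

Where does that group sit relative to the reacting atoms? C3 is itself a ring atom, and it keeps both its neighbours, C1 and C8, from start to end. The group therefore stands on an atom that neither gains nor loses a neighbour, next to the two carbons at which a bond is made or lost. Three things are open. What does the group do to the barrier? What does it do to the bonds at C8 and C1? Where does each step end?

The barrier comes first. What follows is electronic energy at ωB97M-V/def2-TZVP on geometries from B3LYP-D3(BJ)/def2-SVP in the gas phase wherever nothing else is named, with each barrier counted from the reactant at its lowest located minimum. In the calculation, from the trimethylsilyl member to the methoxy member the barrier in electronic energy above the reactant at its lowest located minimum at ωB97M-V/def2-TZVP//B3LYP-D3(BJ)/def2-SVP in the gas phase goes up by 4.6 kcal/mol, from 19.3 kcal/mol to 23.9 kcal/mol.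

Now the two transition states. Bond orders are Wiberg bond orders in the IAO basis, at B3LYP-D3(BJ)/def2-SVP. C8 and C1 are the two neighbours of the group's carbon, and each carries one bond to ask about. With trimethylsilyl on C3, which of the two has come further?

At the transition state of the trimethylsilyl member, N2-C8 is less advanced than O4-C1.

And with methoxy on C3, how do the same two bonds stand?

At the transition state of the methoxy member, O4-C1 is further along than N2-C8.

How far has each bond come, member against member, and how evenly do the two change? Side by side, the two members are about the same in the mean share of their change in bond order that the two forming and breaking bonds have made, the share of its change in bond order that N2-C8 has made, the share of its change in bond order that O4-C1 has made and the synchronicity, all at the transition state.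

Where does each step end? In both products, `[CH2:1]=[C:3]([CH2:8][N:2]=[C:7]=[O:4])OC` and `[CH2:1]=[C:3]([CH2:8][N:2]=[C:7]=[O:4])[Si](C)(C)C`, N2 is bound to C8, C7 is doubly bonded to both N2 and O4, and the carbon-carbon double bond runs from C3 to C1. For the complete step, the reaction energy in electronic energy between the separate, relaxed molecules of the two sides at ωB97M-V/def2-TZVP//B3LYP-D3(BJ)/def2-SVP in the gas phase for the methoxy member, -28.2 kcal/mol, is lower than that for the trimethylsilyl member, -25.5 kcal/mol.

One look remains, back at the two barriers: the barrier in electronic energy above the reactant at its lowest located minimum at B3LYP-D3(BJ)/def2-SVP in the gas phase for the trimethylsilyl member, 15.2 kcal/mol, is lower than that for the methoxy member, 19.0 kcal/mol.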